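`CCC(=O)/[CH:6]=[CH:3]/[CH2:4][O:5][C:8](OC)=[CH2:1]`

Two bonds carry this rearrangement: C1-C6 forms and O5-C4 breaks. The reactant `CCC(=O)/[CH:6]=[CH:3]/[CH2:4][O:5][C:8](OC)=[CH2:1]` holds both ends in one chain. C1 is the terminal methylene carbon of a carbon-carbon double bond whose other carbon, C8, bears a methoxy group and the oxygen O5. O5 is joined through the methylene carbon C4 to C3, and C3 is doubly bonded to C6, the carbon next to the ethyl ketone. In the product `CCC(=O)[C@H:6]([CH2:1][C:8](OC)=[O:5])[CH:3]=[CH2:4]` the remaining bonds have changed with these two. C8-O5 rises to a double bond, the carbonyl of a methyl ester. C4-C3 rises to a double bond, a terminal vinyl group. C1-C8 drops to a single bond, and C3-C6 drops to a single bond, so C6 becomes a stereocentre bearing the ketone, the vinyl group and the new ester arm.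

At the saddle point the reacting atoms C1, C8, O5, C4, C3 and C6 form a ring of six atoms, which the optimised structure has as a boat, with the ketone carbonyl group s-trans to the reacting double bond beside it. How high does this saddle point lie above the reactant, and what does the exchange of bonds return? On the convention of the energies, barriers are counted from the reactant at its lowest located minimum; unless something else is named they are given in electronic energy, in the gas phase, at B3LYP-D3(BJ)/def2-SVP. The geometry's own level yields a 21.2 kcal/mol barrier in electronic energy above the reactant at its lowest located minimum at B3LYP-D3(BJ)/def2-SVP in the gas phase. For the product side the same calculation finds a reaction energy of -34.2 kcal/mol in electronic energy between the separate, relaxed molecules of the two sides at B3LYP-D3(BJ)/def2-SVP in the gas phase.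

A barrier quoted in a review is always tied to a named method, and the structures found above were kept as they are while the energies were evaluated anew. What does each of the other levels return for this one saddle point?

The levels are taken by name. For the first of them, set against B3LYP-D3(BJ)/def2-SVP, B3LYP/6-31G(d)//B3LYP-D3(BJ)/def2-SVP raises the barrier, counted from the reactant at its lowest located minimum, by 3.4 kcal/mol, both in electronic energy in the gas phase. Its reaction energy appears as a reaction energy of -32.7 kcal/mol in electronic energy between the separate, relaxed molecules of the two sides at B3LYP/6-31G(d)//B3LYP-D3(BJ)/def2-SVP in the gas phase. Next, set against B3LYP-D3(BJ)/def2-SVP, PBE0-D3(BJ)/def2-SVP//B3LYP-D3(BJ)/def2-SVP raises the barrier, counted from the reactant at its lowest located minimum, by 3.6 kcal/mol, both in electronic energy in the gas phase. Here the product side comes out with a reaction energy of -35.6 kcal/mol in electronic energy between the separate, relaxed molecules of the two sides at PBE0-D3(BJ)/def2-SVP//B3LYP-D3(BJ)/def2-SVP in the gas phase. Then come two levels that share a name and differ in basis set. In the one case, set against B3LYP-D3(BJ)/def2-SVP, M06-2X/6-31G(d)//B3LYP-D3(BJ)/def2-SVP raises the barrier, counted from the reactant at its lowest located minimum, by 6.5 kcal/mol, both in electronic energy in the gas phase. In the other, set against B3LYP-D3(BJ)/def2-SVP, M06-2X/6-311+G(d,p)//B3LYP-D3(BJ)/def2-SVP raises the barrier, counted from the reactant at its lowest located minimum, by 6.1 kcal/mol, both in electronic energy in the gas phase. For the remaining level, set against B3LYP-D3(BJ)/def2-SVP, ωB97X-D/6-311+G(d,p)//B3LYP-D3(BJ)/def2-SVP raises the barrier, counted from the reactant at its lowest located minimum, by 4.6 kcal/mol, both in electronic energy in the gas phase. Set side by side for this saddle point alone, the barrier in electronic energy above the reactant at its lowest located minimum in the gas phase, always with the saddle point and the minima on both sides as optimised at B3LYP-D3(BJ)/def2-SVP, comes to 21.2 kcal/mol at B3LYP-D3(BJ)/def2-SVP, 24.6 kcal/mol at B3LYP/6-31G(d), 27.3 kcal/mol at M06-2X/6-311+G(d,p), 27.7 kcal/mol at M06-2X/6-31G(d), 24.8 kcal/mol at PBE0-D3(BJ)/def2-SVP and 25.8 kcal/mol at ωB97X-D/6-311+G(d,p).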